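Start with the drawing and read it with me: `O=[N+]([O-])c1cccc([C@H:8]([CH:9]=[CH2:3])[S:5][C:1]#[N:2])c1>>O=[N+]([O-])c1cccc(/[CH:8]=[CH:9]\[CH2:3][N:2]=[C:1]=[S:5])c1`. What sits on C8? You find the aryl ring with its nitro group in the meta position, one hydrogen, the vinyl carbon C9 and the sulfur S5. And on S5? It is joined to C1, and C1 ends in N2 through a triple bond, so the thiocyanate group hangs on C8 by its sulfur. What stands next to C8? That is C9, and C9 leads to C3, the methylene end of the vinyl group.

Now cross the arrow. C3 carries N2, C1 stands between N2 and S5, and C9 is doubly bonded to C8. Which bonds must change, then? N2-C3 forms and S5-C8 breaks. In the drawing, C1-S5 rises to a double bond, C1-N2 drops to a double bond, C8-C9 rises to a double bond and C9-C3 drops to a single bond. Go round the chain S5, C1, N2, C3, C9, C8 and you have the ring of six atoms that the reacting atoms form at the transition state. The step drawn here, read from left to right, is a [3,3]-sigmatropic rearrangement of an allylic cyanate or thiocyanate to an isocyanate or isothiocyanate.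

Two conventions for the walk along the path. The level here is B3LYP-D3(BJ)/def2-SVP in the gas phase and the kind of energy electronic energy, save where another is named; a barrier is measured from the minimum at the reactant end of the path. The charges are IAO charges and the bond orders are of Wiberg's kind, in the IAO basis.

Now keep your eye on N2-C3 and S5-C8. At 3% of the stretch of the path in which the bonds change the electronic energy at B3LYP-D3(BJ)/def2-SVP in the gas phase is 5.4 kcal/mol above the minimum at the reactant end of the path, with N2-C3 at 2.90 Å (bond order 0.02), S5-C8 at 2.02 Å (0.80).

Where does the transition state lie? The transition state lies at 54% of the stretch of the path in which the bonds change. How high does it stand? The calculation gives a barrier of 15.5 kcal/mol at B3LYP-D3(BJ)/def2-SVP in the gas phase, in electronic energy, above the minimum at the reactant end of the path. Beside that stands a barrier of 25.8 kcal/mol at ωB97M-V/def2-TZVP//B3LYP-D3(BJ)/def2-SVP in the gas phase, in electronic energy, above the minimum at the reactant end of the path.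

How far have N2-C3 and S5-C8 moved at the transition state? At the transition state the two forming and breaking bonds stand, on average, at 47% of their change in bond order; under 40% counts as early and over 60% as late, so it is central; the per cent of the stretch measures something else, the place on the way.

Do N2-C3 and S5-C8 change together or one after the other? Along the path N2-C3 lags behind S5-C8. Where does each of them stand? S5-C8 is half changed at 37% of the stretch of the path in which the bonds change, and N2-C3 is half changed at 70% of that stretch. At the saddle point itself, which of the two has come further? At the transition state, N2-C3 is less advanced than S5-C8. The path has a single stage.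

Look again at N2-C3 and S5-C8. At 98% of the stretch of the path in which the bonds change the electronic energy at B3LYP-D3(BJ)/def2-SVP in the gas phase is 2.0 kcal/mol below the minimum at the reactant end of the path, with N2-C3 at 1.51 Å (bond order 0.90), S5-C8 at 3.04 Å (0.02). From the point at 98% of that stretch the energy has 12.9 kcal/mol yet to fall to the minimum at the product end of the path. The step has a reaction energy of -14.9 kcal/mol at B3LYP-D3(BJ)/def2-SVP in the gas phase, in electronic energy, between the minima at the two ends of the path. This step's reaction energy is better taken from ωB97M-V/def2-TZVP, which on the same geometries gives -6.3 kcal/mol.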